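First look at the drawing: `C[C:2]1([CH3:1])C[C@@H:7]1[CH3:3]>>C[C:2](C[CH:7]=[CH2:3])=[CH2:1].[H][H]`. The forecaster thought of one concerted cycle, a loss of dihydrogen from a small ring.

The drawing has a three-membered ring with C2 and C7 among its corners. C2 carries the methyl carbon C1 and a second methyl group, and C7 carries the methyl carbon C3. H1 is on C1 and H3 is on C3. What has to change can be read straight off the two sides: C7-C2 breaks, C3-H3 and C1-H1 break, and H3-H1 forms. C3-C7 rises to a double bond, and so does C2-C1. The third ring carbon ends up as the methylene between the two new alkene units. The reacting atoms H1, C1, C2, C7, C3 and H3 form a ring of six atoms at the transition state.

The forecaster reasoned that this kind of loss of dihydrogen should be costly. It reasoned that the strong carbon-hydrogen bonds would have to be well broken before the new bond between the hydrogens could pay anything back. The forecaster argued that two features should ease the cost. The ring bond should already be weakened, and the extra methyl group on C2 should favour the more substituted new alkene. The forecaster expected a barrier that would be costly yet clearly cheaper than a plain alkane dehydrogenation. The forecaster judged the overall change to be close to balanced or mildly uphill. It concluded that the transition state should be central. Both carbon-hydrogen bonds should be clearly stretched at that point, and the two should be nearly equal. The forecaster reasoned that C1-H1 should be slightly the longer of the pair, given the extra methyl group on C2.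

Now for the calculation. For the energies, energies are given in electronic energy at M06-2X/def2-TZVP//B3LYP-D3(BJ)/def2-SVP in the gas phase, unless something else is named, and a barrier is counted from the minimum at the reactant end of the path. What does the whole change cost? The step comes with a reaction energy of 35.1 kcal/mol in electronic energy between the minima at the two ends of the path at M06-2X/def2-TZVP//B3LYP-D3(BJ)/def2-SVP in the gas phase. At this level, the overall change is further uphill than the forecaster judged. And the climb to the saddle point? The computed path has a 75.1 kcal/mol barrier in electronic energy above the minimum at the reactant end of the path at M06-2X/def2-TZVP//B3LYP-D3(BJ)/def2-SVP in the gas phase. The blind forecast of 58.0 kcal/mol for the barrier in electronic energy above the minimum at the reactant end of the path at M06-2X/def2-TZVP//B3LYP-D3(BJ)/def2-SVP in the gas phase lies 17.1 kcal/mol under the calculated value.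

Next, the geometry of the saddle point, one bond at a time. On the C3 side the path starts with C3-H3 measuring 1.10 Å at the reactant end of the path and arrives at C3-H3 measuring 1.54 Å at the transition state. The forecast of 1.43 Å for C3-H3 is 0.11 Å shorter than the calculated value. On the C1 side it starts with C1-H1 measuring 1.10 Å at the reactant end of the path and arrives at C1-H1 measuring 1.53 Å at the transition state. The forecast of 1.46 Å for C1-H1 is 0.07 Å shorter than the calculated value and counts as a hit. The ring bond starts with C7-C2 measuring 1.52 Å at the reactant end of the path and arrives at C7-C2 measuring 2.13 Å at the transition state. The new link between the hydrogens shows H3-H1 measuring 0.95 Å, beside H3-H1 measuring 0.76 Å at the product end of the path.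

The optimised structure has a single imaginary frequency of 1100i cm-1. Of the stretching of the four forming and breaking bonds in the imaginary mode, C3-H3 makes up 37%, and of the stretching of the four forming and breaking bonds in the imaginary mode, C1-H1 makes up 34%. For the ring bond, of the stretching of the four forming and breaking bonds in the imaginary mode, C7-C2 makes up 1%. Along the path the bonds change in one stage, and along the path C3-H3 and C1-H1 change together.

Now the electrons: by bond order is meant the Wiberg bond order in the IAO basis, by charge the IAO charge, at B3LYP-D3(BJ)/def2-SVP. The two outgoing carbon-hydrogen bonds show a C3-H3 bond order of 0.36 at the transition state and a C1-H1 bond order of 0.37. The ring bond stands at a C7-C2 bond order of 0.33, and the new link between the hydrogens at an H3-H1 bond order of 0.51. The two alkene units show a C3-C7 bond order of 1.53 and a C2-C1 bond order of 1.49. On the hydrogens, the calculation pairs H3 with a charge of 0.13 e at the reactant end of the path with H3 with a charge of 0.02 e at the transition state. On the other side it pairs H1 with a charge of 0.12 e at the reactant end of the path with H1 with a charge of 0.03 e at the transition state.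

How far has each bond come at the saddle point? C3-H3 stands at 62% of its change in bond order, and C1-H1 stands at 61% of its change in bond order. C7-C2 stands at 66% of its change in bond order, and H3-H1 stands at 52% of its change in bond order. C3-H3, C7-C2 and C1-H1 are about equally far along at the transition state. The four forming and breaking bonds have made 60% of their change in bond order on average at the transition state. The blind forecast that the transition state would be central does not hold: the saddle point is late.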